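How high is the barrier for this copper step?

`[Cu:3]<-1(<-[CH2:1]=[CH:4]1CNc1nc(NC(=O)Nc2ccc(cc2)Br)ns1)(<-[C:2]1N(C)C(=C(C)N1C)C)[B:5]1OC(C)(C)C(C)(C)O1>>[Cu:3]([C@@H:4](CNc1nc(ns1)NC(=O)Nc1ccc(cc1)Br)[CH2:1][B:5]1OC(C)(C)C(C)(C)O1)<-[C:2]1N(C)C(=C(N1C)C)C`

The step is an insertion of an alkene into a copper-boron bond that leaves copper on the inner carbon. The ligands on Cu3 at the start include a tetramethyl imidazolylidene carbene. That carbene holds the metal through its carbon C2. Also on Cu3 is boron B5, which sits in a pinacol ring and is bonded to both of its oxygen atoms. The third partner is the terminal alkene C1-C4, held side-on through both carbons. C1 is the bare methylene end of that alkene. C4 carries the side chain, a methylene leading through an amino link to a thiadiazole, with a bromophenyl urea at the far end. The thiadiazole and the urea appear the same on both sides of the drawing, and the pinacol ring stays on boron throughout.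

In the drawing C1-B5 forms while Cu3-B5 and Cu3-C1 break. In the drawn product, C4 is a stereocentre bonded to Cu3, to C1 and to the methylene of the side chain, while C1 is a methylene carrying the boronate. The result is an alkyl copper that still carries its carbene. The direction of addition was fixed by the drawing and not found by the calculation, and the direction with Cu3 on C1 is not told here. No other reactive group of the molecule was tested.

The drawing leaves some questions open. Does Cu3 let go of B5 before the transition state? How far does C1 travel from the metal? How much does the alkene stretch along the way? Does the carbene stay in place on Cu3?

The source of the geometries and energies is OrbMol v2, which is a neural network potential; OrbMol v2 approximates ωB97M-V/def2-TZVPD, and a small network trained at that level on similar steps corrected energies and geometries alike. The complex was treated as a singlet at all three points.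

Take the metal and boron first. Cu3-B5 is 2.03 Å in the reactant form and 2.04 Å in the transition state. Now follow the carbon that leaves the metal. Cu3-C1 runs from 1.99 Å through 1.96 Å in the transition structure to 2.86 Å. The alkene carbons stay bonded to each other at every point. In the reactant form C4-C1 is 1.40 Å, at the transition state 1.47 Å, in the product form 1.55 Å. Then comes the carbon that keeps its copper. Cu3-C4 moves from 2.08 Å in the reactant form to 2.03 Å at the saddle point and to 1.97 Å in the product form. The carbene is the last ligand to read. Cu3-C2 goes from 1.97 Å through 1.91 Å in the transition structure to 1.93 Å. The new bond closes the geometry. In the product form C1-B5 comes to 1.56 Å. No length is given for C1-B5 at the transition state, where the method is less certain.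

Now for the energies. Gas-phase electronic energy is meant, counted from the starting form. The answer to the opening question is a barrier of 5.4 kcal/mol. The path started from a single initial conformer. Counted from the start, the final form is 28.5 kcal/mol lower. Zero-point energy is left out of the electronic energies.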